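The bonds to be made in `C[C:7]([CH:1]=[CH2:4])=[CH2:8].COC(=O)[C:5](Cl)=[CH2:9]>>COC(=O)[C@@:5]1(Cl)[CH2:8][C:7](C)=[CH:1][CH2:4][CH2:9]1` are C4-C9 and C8-C5, and the bonds to be given up are the double bonds C4-C1, C7-C8 and C9-C5, each of which drops to a single bond. The step drawn here, read from left to right, is a Diels-Alder reaction. The molecule `C[C:7]([CH:1]=[CH2:4])=[CH2:8]` is isoprene: a chain of four carbons, C8, C7, C1 and C4, in which C8 and C4 are methylene ends, C1 bears one hydrogen and C7 bears a methyl group. Its partner `COC(=O)[C:5](Cl)=[CH2:9]` is a methyl ester of a chlorinated acrylic acid: C9 is a methylene end, and C5 bears the chlorine and the methoxycarbonyl group. The single bond C1-C7 between the inner carbons of isoprene rises to a double bond. The product `COC(=O)[C@:5]1(Cl)[CH2:9][CH2:4][CH:1]=[C:7](C)[CH2:8]1` is a six-membered carbocycle closed by the new bonds C4-C9 and C8-C5; in it C5 is a quaternary stereocentre bearing the chlorine and the ester group, and the methyl group stands on the alkene carbon C7. In this class two molecules meet at the saddle point; its barriers here are measured from the separated molecules, at B3LYP-D3(BJ)/def2-SVP, gas phase, on that level's own geometries and harmonic frequencies. Vibrations keep half a quantum each even at absolute zero: the zero-point energy; its change on the way to the saddle point goes into the barrier. A correction of +1.4 kcal/mol leads from this step's barrier of 9.0 kcal/mol in electronic energy to 10.4 kcal/mol with zero-point energy. Counted over 3,922 of the class's steps, the correction has a median of +1.7 kcal/mol; the middle four fifths reach from +1.3 kcal/mol to +2.1 kcal/mol; the step told here lies inside that range. Adding 1.7 kcal/mol to the electronic barrier of each of these steps gave the one with zero-point energy to within 0.4 kcal/mol in at least four cases in five: the margin to keep. Checked on this step itself: 10.7 kcal/mol from the rule, 10.4 kcal/mol from the calculation, a distance of 0.3 kcal/mol, inside the margin. B3LYP-D3(BJ)/def2-SVP puts this step's electronic barrier too low: on the same geometries ωB97M-V/def2-TZVP gives 16.9 kcal/mol.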